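A: Here is the step as drawn: `O=[N+]([O-])c1ccc(/[C:1]([CH3:6])=[CH:8]/[CH:5]=[O:9])cc1>>O=[N+]([O-])c1ccc([C:1](=[CH2:6])/[CH:8]=[CH:5]\[OH:9])cc1`. C1 carries the methyl carbon C6 and a para-nitrophenyl ring, and it is double-bonded to C8. C8 is joined to the aldehyde carbon C5, which bears O9.

B: Which bonds change?

A: H6-C6 breaks and H6-O9 forms; C6-C1 rises to a double bond, C8-C5 rises to a double bond, C1-C8 drops to a single bond and C5-O9 drops to a single bond.

B: What kind of step is that?

A: As drawn, from left to right, this step is a [1,5] sigmatropic shift of hydrogen from a methyl group, cis to the carbonyl group, to the oxygen of an enone or enal, giving a dienol.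

B: What would one expect from the structures alone?

A: The forecaster reasoned that H6 had to bridge C6 and O9 while the chain bent into a loop. It expected an uncatalysed shift of this sort to be costly. It reasoned that the oxygen end would ease that cost. It expected the aryl ring at C1 to weaken the methyl hydrogens slightly as donors. For the overall energy, the forecaster reasoned that a carbonyl double bond was worth more than a carbon-carbon double bond. It expected the extended conjugation of the product to repay only part of that.

B: Where do we count from?

A: Barriers are counted from the reactant at its lowest located minimum; unless something else is named they are given in electronic energy, in the gas phase, at ωB97M-V/def2-TZVP//B3LYP-D3(BJ)/def2-SVP. The calculation arrives at a barrier of 29.9 kcal/mol in electronic energy above the reactant at its lowest located minimum at ωB97M-V/def2-TZVP//B3LYP-D3(BJ)/def2-SVP in the gas phase. The blind forecast of 34.0 kcal/mol for the barrier in electronic energy above the reactant at its lowest located minimum at ωB97M-V/def2-TZVP//B3LYP-D3(BJ)/def2-SVP in the gas phase lies 4.1 kcal/mol over the calculated value.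

B: And with zero-point energy?

A: That step brings a barrier of 27.3 kcal/mol in electronic energy with zero-point energy above the reactant at its lowest located minimum at ωB97M-V/def2-TZVP//B3LYP-D3(BJ)/def2-SVP in the gas phase.

B: Enthalpy?

A: Here the calculation has a barrier of 26.5 kcal/mol in enthalpy above the reactant at its lowest located minimum at ωB97M-V/def2-TZVP//B3LYP-D3(BJ)/def2-SVP in the gas phase.

B: What is the free energy of activation, strictly?

A: It is the gap between the transition state and the reactant once heat and entropy terms are counted, at a given temperature and standard state. The harmonic treatment yields a barrier of 28.2 kcal/mol in free energy (harmonic, 1 atm) above the reactant at its lowest located minimum at ωB97M-V/def2-TZVP//B3LYP-D3(BJ)/def2-SVP in the gas phase. Its counterpart for the other standard state is a barrier of 28.2 kcal/mol in free energy (harmonic, 1 M) above the reactant at its lowest located minimum at ωB97M-V/def2-TZVP//B3LYP-D3(BJ)/def2-SVP in the gas phase.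

B: And the low modes?

A: Their treatment brings a barrier of 28.1 kcal/mol in free energy (low modes after Grimme, 1 atm) above the reactant at its lowest located minimum at ωB97M-V/def2-TZVP//B3LYP-D3(BJ)/def2-SVP in the gas phase. The last entry is a barrier of 28.1 kcal/mol in free energy (low modes after Grimme, 1 M) above the reactant at its lowest located minimum at ωB97M-V/def2-TZVP//B3LYP-D3(BJ)/def2-SVP in the gas phase.

B: What do other functionals say on the same geometries?

A: Keeping the structures of the saddle point and of the minima on both sides as B3LYP-D3(BJ)/def2-SVP gave them, the barrier in electronic energy above the reactant at its lowest located minimum in the gas phase is 27.9 kcal/mol at B3LYP-D3(BJ)/def2-SVP, 31.8 kcal/mol at B3LYP/6-31G(d), 32.5 kcal/mol at M06-2X/6-31G(d), 26.2 kcal/mol at PBE0-D3(BJ)/def2-TZVP and 29.9 kcal/mol at ωB97M-V/def2-TZVP.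

B: Measured against the geometry's own level?

A: Going from B3LYP-D3(BJ)/def2-SVP to B3LYP/6-31G(d)//B3LYP-D3(BJ)/def2-SVP, in electronic energy in the gas phase, raises the barrier, counted from the reactant at its lowest located minimum, by 3.9 kcal/mol. Next, going from B3LYP-D3(BJ)/def2-SVP to M06-2X/6-31G(d)//B3LYP-D3(BJ)/def2-SVP, in electronic energy in the gas phase, raises the barrier, counted from the reactant at its lowest located minimum, by 4.6 kcal/mol. Then, going from B3LYP-D3(BJ)/def2-SVP to PBE0-D3(BJ)/def2-TZVP//B3LYP-D3(BJ)/def2-SVP, in electronic energy in the gas phase, lowers the barrier, counted from the reactant at its lowest located minimum, by 1.7 kcal/mol.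

B: What do the continuum models do?

A: Going from the gas phase to a conductor-like polarizable continuum model of acetonitrile at B3LYP-D3(BJ)/def2-SVP, in electronic energy, raises the barrier, counted from the reactant at its lowest located minimum, by 1.1 kcal/mol. Next, going from the gas phase to the SMD (solvation model based on density) continuum model of acetonitrile at B3LYP-D3(BJ)/def2-SVP, in electronic energy, moves the barrier, counted from the reactant at its lowest located minimum, by 1.0 kcal/mol, which counts as about the same. In turn, going from the gas phase to a conductor-like polarizable continuum model of toluene at B3LYP-D3(BJ)/def2-SVP, in electronic energy, moves the barrier, counted from the reactant at its lowest located minimum, by 0.5 kcal/mol, which counts as about the same. Then, going from the gas phase to the SMD (solvation model based on density) continuum model of toluene at B3LYP-D3(BJ)/def2-SVP, in electronic energy, moves the barrier, counted from the reactant at its lowest located minimum, by 0.5 kcal/mol, which counts as about the same.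

B: Where does the step lead?

A: The path ends with a reaction energy in electronic energy between the minima at the two ends of the path at ωB97M-V/def2-TZVP//B3LYP-D3(BJ)/def2-SVP in the gas phase that comes to 8.9 kcal/mol. The calculation also holds a reaction energy in electronic energy between the minima at the two ends of the path at B3LYP-D3(BJ)/def2-SVP in the gas phase that comes to 11.1 kcal/mol. The two molecules show a reaction energy in electronic energy between the separate, relaxed molecules of the two sides at ωB97M-V/def2-TZVP//B3LYP-D3(BJ)/def2-SVP in the gas phase that comes to 7.4 kcal/mol. On the overall energy, the blind forecast of 10.0 kcal/mol for the reaction energy in electronic energy between the separate, relaxed molecules of the two sides at ωB97M-V/def2-TZVP//B3LYP-D3(BJ)/def2-SVP in the gas phase lies 2.6 kcal/mol over the calculated value.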